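Read as drawn, the reaction `C[C:6]#[N+:4][CH2-:7].C[C:8]#[C:9]c1cccc(C#N)c1>>C[C:6]1=[N:4][CH2:7][C:9](c2cccc(C#N)c2)=[C:8]1C` brings a methyl group on C6, two hydrogens on C7, a methyl group on C8 and a cyano-substituted phenyl ring on C9 to the reacting atoms. The step drawn here, read from left to right, is a 1,3-dipolar cycloaddition of a nitrile ylide to an alkyne.

The ylide is a chain of three heavy atoms, C6, N4 and C7, and a methyl group completes it at C6. C6 is joined to N4 by a triple bond as drawn. N4 bears the formal positive charge and has no substituent beyond its two neighbours in the chain. C7 is a methylene end and bears the formal negative charge. Of the carbons in the chain, C7 is the one with hydrogens attached, and C6 has none.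

The alkyne has two carbons that differ in what they carry. C8 bears the methyl group, and C9 is bonded directly to a carbon of the six-membered aromatic ring. The cyano group stands on that ring at the meta position, separated by one ring carbon from the carbon attached to C9. The cyano group is thus a substituent on the ring and is bonded to neither alkyne carbon. Its own triple bond appears unchanged on both sides of the equation.

The drawing pairs the four reacting carbons in one specific way. C6-C8 forms as a new bond, and C7-C9 forms as a new bond. Two bonds form in this step, and none breaks. C8-C9 is drawn as a triple bond in the alkyne and as a double bond in the product, and N4 is drawn with a double bond to C6 in the product.

The product is a five-membered ring made up of four carbons and one nitrogen, and it is drawn with no formal charges. Each substituent stays on the atom that bore it. The methyl groups on C6 and C8 now stand on adjacent ring atoms, and the phenyl ring on C9 stands next to the methylene group C7.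

A bond's progress is the share made of its change in Wiberg bond order from end to end of the path; the energies, electronic, in the gas phase, at B3LYP-D3(BJ)/def2-SVP, count from the complex of the two partners. 10.2 kcal/mol is the barrier, -85.7 kcal/mol the reaction energy. At the saddle point C6-C8 measures 2.34 Å (bond order 0.24) and C7-C9 measures 2.62 Å (bond order 0.16). On the mean the two forming bonds have come 19% of their way at the saddle point; the 207 steps of its class computed alike show a median of 19%, eight of ten between 16% and 20%: this step lies at that median. Halved at the median of their reaction energies, -86.8 kcal/mol, these steps show a median of 18% at the saddle points of the more downhill half and of 19% in the other half: within a point of each other: in this class the two halves do not part; this step is of the less downhill half. Beside two other classes computed alike, from the most downhill on, each with its median reaction energy and the median of how far the bonds have come at its saddle points: this step's own class, 207 steps: -86.8 kcal/mol, 19%; 66 steps of the kind a 1,3-dipolar cycloaddition of a nitrile sulfide to a carbonyl group: -23.5 kcal/mol, 32%; 328 steps of the kind a loss of dinitrogen from a 2,5-disubstituted tetrazole to a nitrile imine: +20.2 kcal/mol, 68%. A next step of this step's class has 3 points to allow for around the class's median: eight of ten or more of its steps keep within that. At the more reliable ωB97M-V/def2-TZVP the median reaction energy for the 1,3-dipolar cycloaddition of a nitrile sulfide to a carbonyl group would be about -36 kcal/mol in place of -23.5 kcal/mol.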